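The reaction `C[c:3]1[cH:8]o[c:1](O)[c:6]1N>>C[C:3]1=[C:6](N)[C@@:1]2(O)O[C@H:8]21` starts from a furan in which each ring carbon carries its own substituent: a hydroxyl group on C1, an amino group on C6, a methyl group on C3 and a hydrogen on C8.

The steps of one class all share one pattern of changing bonds between the same elements; in this step a carbon-carbon bond forms, an aromatic carbon-carbon bond becomes a double bond, two aromatic carbon-carbon bonds become single bonds and two aromatic carbon-oxygen bonds become single bonds; the members are steps that start from one molecule, taken from a public data set and computed anew. The class takes in which changing bonds share an atom and leaves out all else in a structure; in size the members go up to 10 non-hydrogen atoms.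

The reactant is a single molecule with a five-membered ring, in which the ring oxygen links C1 and C8 while C6 and C3 complete the ring on the other side. As drawn, the double bonds of the furan are C1-C6 and C3-C8, and C6-C3 is the single bond between them. In this step a new bond C1-C8 forms across the ring, between the two carbons that flank the oxygen. C1-C6 drops to a single bond, C3-C8 drops to a single bond, and C6-C3 rises to a double bond. The product has two rings sharing C1-C8: a four-membered carbocycle of C1, C6, C3 and C8, and a three-membered ring of C1, C8 and the oxygen. C1 now bears the hydroxyl group, the oxygen, C6 and C8 on four single bonds, and C8 bears its hydrogen, the oxygen, C1 and C3; both are drawn as stereocentres.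

Gas phase, electronic energies, barriers from the minimum at the reactant end of the path; the geometries come from B3LYP-D3(BJ)/def2-SVP. -2.3 kcal/mol: by so much this step's barrier moves from B3LYP-D3(BJ)/def2-SVP, 88.2 kcal/mol, to ωB97M-V/def2-TZVP, 85.9 kcal/mol. For that change the class's median is -2.3 kcal/mol over 61 steps computed alike; eight of ten lie between -3.2 kcal/mol and -1.2 kcal/mol; this step lies inside that span. The barrier at ωB97M-V/def2-TZVP of a next step computed alike is estimated by its barrier at B3LYP-D3(BJ)/def2-SVP with the class's median added, give or take 1.1 kcal/mol: eight of ten or more of the counted steps lay inside. Left as it stands, this step's 88.2 kcal/mol at B3LYP-D3(BJ)/def2-SVP lies 2.3 kcal/mol from its barrier at ωB97M-V/def2-TZVP; the class's median added gives a sum of 85.9 kcal/mol, 0.0 kcal/mol away: within the allowance. This step belongs to the 61 steps counted.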